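Which bonds have to be made, and which change, in `C/[N+:5]([CH2-:2])=[CH:6]/c1ccccc1.C1[CH:8]=[CH:4]1>>C[N:5]1[CH2:2][C@H:4]2C[C@H:8]2[C@@H:6]1c1ccccc1`? C6-C8 forms and C2-C4 forms, two new carbon-carbon bonds. C6-N5 drops to a single bond, and C8-C4 drops to a single bond. No bond between these atoms breaks outright. The step drawn here, read from left to right, is a 1,3-dipolar cycloaddition of an azomethine ylide to an alkene.

What is the molecule on the left? The ylide `[CH2-:2]/[N+:5](C)=[CH:6]\c1ccccc1` offers a chain of three reacting atoms: C2, N5 and C6. N5 carries the formal positive charge and C2 the formal negative charge. N5 is joined to C6 by the drawn double bond and to C2 by a single bond.

What sits on those three atoms? C2 is a methylene end, with two hydrogens and nothing else. N5 bears a methyl group, which stands outside the reacting chain. C6 bears one hydrogen and a phenyl group, attached directly, so the phenyl ring stands next to a reacting carbon.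

What does the other molecule bring? The alkene `[CH:4]1=[CH:8]C1` is cyclopropene, a three-membered ring of C8, C4 and one methylene carbon. C8 and C4 are the two carbons of the double bond, and each bears one hydrogen. The methylene carbon links the two of them and is the only other atom in the ring.

Which carbon meets which? C6, the carbon with the phenyl group, meets C8. C2, the methylene end, meets C4. The cyclopropene is symmetrical as drawn, with the same groups on C8 and C4, while the two carbons of the ylide differ.

What comes out? The product `C[N:5]1[CH2:2][C@H:4]2C[C@H:8]2[C@@H:6]1c1ccccc1` has two rings sharing the bond between C8 and C4. One is the five-membered ring of N5, C2, C4, C8 and C6. The other is the three-membered ring of the cyclopropene, with its methylene carbon still in place. N5 keeps its methyl group and C6 keeps its phenyl group, and the formal charges on N5 and C2 are gone. C4, C8 and C6 are stereocentres as drawn.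

What shape does the passage between these structures take? The transition state is endo, and in it the reacting atoms C2, N5, C6, C8 and C4 form a ring of five atoms.

A bond's progress is the share made of its change in Wiberg bond order from end to end of the path; the energies, electronic, in the gas phase, at B3LYP-D3(BJ)/def2-SVP, count from the complex of the two partners. This step's barrier is 1.6 kcal/mol and its reaction energy -83.0 kcal/mol. The saddle point in numbers: C6-C8 2.60 Å (bond order 0.17) and C2-C4 2.52 Å (bond order 0.20). There the two forming bonds have come 15% of their way on the mean; in its class, 258 steps computed alike, the median is 27% and eight of ten lie between 20% and 30%: this step lies under the lower end of that span. These steps split at their median reaction energy, -43.0 kcal/mol: the more downhill half has its saddle points at a median of 26%, the other half at 27%: within a point of each other: in this class the two halves do not part; this step is of the more downhill half. Beside two other classes computed alike, from the most downhill on, each with its median reaction energy and the median of how far the bonds have come at its saddle points: this step's own class, 258 steps: -43.0 kcal/mol, 27%; 90 steps of the kind a Wolff rearrangement: -23.2 kcal/mol, 40%; 382 steps of the kind an azide-tetrazole ring closure: +0.9 kcal/mol, 36%. On a next step of this step's class allow for 7 points to either side of the class's median: eight of ten or more of its steps lie within that. For steps of this kind the more reliable ωB97M-V/def2-TZVP puts the reaction energy about 9 kcal/mol lower than B3LYP-D3(BJ)/def2-SVP does, which would make it about -92 kcal/mol for this step. At ωB97M-V/def2-TZVP the median reaction energy for this step's class would be about -52 kcal/mol in place of -43.0 kcal/mol. At ωB97M-V/def2-TZVP the median reaction energy for the Wolff rearrangement would be about -33 kcal/mol in place of -23.2 kcal/mol. At ωB97M-V/def2-TZVP the median reaction energy for the azide-tetrazole ring closure would be about -5 kcal/mol in place of +0.9 kcal/mol, so over half of the steps counted for it are downhill, not uphill.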